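The 4-(methoxycarbonyl)phenyl member: `COC(=O)c1ccc(/[CH:2]=[CH:8]/[CH2:3][S:1][C:6]#[N:5])cc1>>COC(=O)c1ccc([C@H:2]([CH:8]=[CH2:3])[N:5]=[C:6]=[S:1])cc1`

The methyl member: `C/[CH:2]=[CH:8]/[CH2:3][S:1][C:6]#[N:5]>>C[C@@H:2]([CH:8]=[CH2:3])[N:5]=[C:6]=[S:1]`

One class holds both reactions shown: taken from left to right as drawn, either one is a [3,3]-sigmatropic rearrangement of an allylic cyanate or thiocyanate to an isocyanate or isothiocyanate.

Both members have the same working end. On the left-hand side of each stands an allylic thiocyanate: S1 is bonded to the methylene carbon C3 and to the cyano carbon C6, C6 carries N5 by a triple bond, C3 is bonded to C8, and C8 is bonded to C2 by a double bond. On the right-hand side of each stands an allylic isothiocyanate, with the nitrogen end of the isothiocyanate and a terminal vinyl group on the same carbon, C2.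

Reading the two sides against each other, one bond is new, N5-C2, and one is gone, S1-C3. Along the carbon chain, C8-C2 drops to a single bond and C3-C8 rises to a double bond. In the sulfur, carbon and nitrogen unit, C6-S1 rises to a double bond, and N5-C6, triple on the left, is double on the right.

The one group changed between the members is the group on C2. In the methyl member it is a methyl group. In the 4-(methoxycarbonyl)phenyl member it is a benzene ring with a methyl ester across the ring from C2. On both sides that group is bonded directly to C2, an atom whose bonds change: an alkene carbon on the left, the carbon holding N5 on the right. The ester group stands further off, on the far side of the ring.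

Which member has the lower, that is the more negative, reaction energy is said only for differences above 1.0 kcal/mol; what is compared throughout is the electronic reaction energy in the gas phase; a reaction energy is, for both members, the difference between the reactant and the product, each at its lowest located minimum, left-hand side subtracted from right-hand side; reactants and products keep the structures optimised at B3LYP-D3(BJ)/def2-SVP, at whichever level their energy is computed.

At B3LYP-D3(BJ)/def2-SVP the 4-(methoxycarbonyl)phenyl member shows a reaction energy of -6.3 kcal/mol, the methyl member one of -10.2 kcal/mol; the methyl member's reaction energy is the lower of the two, by 3.9 kcal/mol.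

Taken at B3LYP-D3(BJ)/def2-TZVP, the reaction energy is -2.0 kcal/mol in the 4-(methoxycarbonyl)phenyl member's case and -5.6 kcal/mol in the methyl member's, so that the methyl member lies 3.6 kcal/mol lower.

Run the methyl member's reaction forwards and the 4-(methoxycarbonyl)phenyl member's backwards, on paper: the energy of that exchange is the methyl member's reaction energy less the 4-(methoxycarbonyl)phenyl member's.

On going from B3LYP-D3(BJ)/def2-SVP to B3LYP-D3(BJ)/def2-TZVP the reaction energy of the 4-(methoxycarbonyl)phenyl member shifts by +4.3 kcal/mol, the one of the methyl member by +4.6 kcal/mol; with its sign, the difference is -3.9 kcal/mol before and -3.6 kcal/mol after the change, 0.3 kcal/mol apart.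

For this class the count runs over 206 pairs, which draw on 148 reactions: a reaction energy shifts by 2.3 kcal/mol in the median, a difference by 0.4 kcal/mol (sizes only); eight in ten differences change by 0.8 kcal/mol at most; ranking is possible at B3LYP-D3(BJ)/def2-SVP for 152 pairs: at B3LYP-D3(BJ)/def2-TZVP the ranking comes out the same in 145, opposite in none, too close to call in 7; this pair was itself counted.

If a further pair from the class is to be judged, carry the difference at B3LYP-D3(BJ)/def2-SVP over unchanged; eight times out of ten the difference at B3LYP-D3(BJ)/def2-TZVP lies within 0.8 kcal/mol of that; of the 152 ranked pairs the ranking survives in 145; for a single reaction energy the median shift is 2.3 kcal/mol, two times the difference's 0.4 kcal/mol or more; the accuracy of either level is not what these counts test.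

Held against that rule, this pair's difference changes by 0.3 kcal/mol, within the rule's 0.8 kcal/mol; the methyl member stays the lower member, at B3LYP-D3(BJ)/def2-SVP and at B3LYP-D3(BJ)/def2-TZVP.

How often such an estimate holds was counted on some computed cases of the class; for further cases it may hold less often.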